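Start by reading what sits on the reacting atoms in `CC(=O)[O:4][C@:5]1(C)[N:8]=[N:2]1>>CC(=O)[O:4][C:5]C.[N:8]#[N:2]`. As drawn, from left to right, this step is a loss of dinitrogen from a diazirine to a carbene. What does C5 carry? It has four bonds: one to a methyl group, one to O4, and one each to N8 and N2. And what is O4? It is the ester oxygen of an acetate group, linking C5 to a carbonyl carbon, and that carbonyl carbon bears a methyl group of its own. Now look at the ring. It has three atoms, C5, N8 and N2, and a double bond joins N8 to N2. What do the two nitrogens carry beyond that? You find no hydrogen and no substituent on either of them: each has its bond to C5 and its double bond to the other nitrogen. You also find no formal charge anywhere in the reactant, and there is one molecule on the left of the arrow, with no partner beside it. Which bonds must go? Two of them: C5-N8 breaks and C5-N2 breaks, in the same step, and the ring is gone. The acetate group is drawn alike on both sides of the arrow. And what is new on the right? You now have two molecules: dinitrogen, with a triple bond between N8 and N2, and the carbene, in which C5 bears two groups, the methyl group and O4. Barriers from the reactant at its lowest located minimum, in electronic energy, in the gas phase, on geometries optimised at B3LYP-D3(BJ)/def2-SVP. The barrier of this step: 34.5 kcal/mol at B3LYP-D3(BJ)/def2-SVP; 30.4 kcal/mol at B3LYP-D3(BJ)/def2-TZVP; the move, -4.1 kcal/mol. Among the 53 steps of its class computed alike the median move is -4.3 kcal/mol; between -5.3 kcal/mol and -3.4 kcal/mol lie eight of ten: this step lies inside that span. Add the class's median to a barrier at B3LYP-D3(BJ)/def2-SVP: in eight of ten or more of these steps the sum lay within 1.0 kcal/mol of the barrier at B3LYP-D3(BJ)/def2-TZVP; on a next step of the class allow for as much. For this step the sum is 30.2 kcal/mol and the barrier at B3LYP-D3(BJ)/def2-TZVP 30.4 kcal/mol: 0.2 kcal/mol apart, within the allowance; taken as it is, the barrier at B3LYP-D3(BJ)/def2-SVP misses that at B3LYP-D3(BJ)/def2-TZVP by 4.1 kcal/mol; this step is itself among the 53 steps counted.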